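What did the forecaster think first, on seeing the two structures? The drawing is this: `COC(=O)C[S:9][O:6][CH2:8][C:7]#[C:2]C(=O)OC>>COC(=O)C[S@:9]([C:2](C(=O)OC)=[C:7]=[CH2:8])=[O:6]`. The forecaster thought first of one cyclic movement of atoms.

What can be read from the drawing? On the left, S9 is bonded to O6, O6 to C8 and C8 to C7, and C7 is joined by a triple bond to C2, which bears an ester group. A second ester group stands on the methylene carbon next to S9. On the right, S9 is bonded to C2 and, now by a double bond, to O6, and C2, C7 and C8 are joined by two cumulated double bonds. The new bond C2-S9 forms and the bond C8-O6 breaks.

The step drawn here, read from left to right, is a [2,3]-sigmatropic rearrangement of a propargylic sulfenate to an allenyl sulfoxide.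

How high should the barrier be? The forecaster reasoned that the ester on C2 would pull electron density from the end of the alkyne. It mistook C2 for the carbon that the ester makes electrophilic, which is in fact the far carbon C7, and so reasoned that this pull should make C2 a more willing partner for the lone pair on S9. The forecaster argued that the ester next to S9 would oppose this with a smaller effect. The oxygen on C8 should depart easily since the sulfur-oxygen bond would already be in place. The forecaster concluded that these effects should lead to one figure for the barrier.

How long should the two bonds be at the transition state? The forecaster pictured C2-S9 as long because the five-membered loop and the large sulfur atom would force a distance well above a normal single bond. The forecaster expected C8-O6 to be clearly stretched beyond its normal length.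

Where should the transition state stand on the path? The forecaster reasoned that both bond changes would be partial to similar degrees, and that the transition state should stand in the middle.

Now the breaking bond in the calculation. The reactant holds C8-O6 measuring 1.43 Å at the reactant end of the path. Next along the path comes C8-O6 measuring 1.77 Å at the transition state. The forecast of 1.95 Å for C8-O6 came out 0.18 Å too long.

And the new bond? The optimised structures have C2-S9 measuring 1.86 Å at the product end of the path and C2-S9 measuring 2.08 Å at the transition state. The forecast of 2.45 Å for C2-S9 came out 0.37 Å too long.

How far have the bonds come at that point? By bond order is meant the Wiberg bond order in the IAO basis, by charge the IAO charge. The two reacting bonds show C2-S9 with a bond order of 0.56 at the transition state and C8-O6 with a bond order of 0.56. The bonds around them show C7-C8 with a bond order of 1.37, O6-S9 with a bond order of 1.08 and C2-C7 with a bond order of 2.08. C2-S9 stands at 72% of its change in bond order, and C8-O6 stands at 41% of its change in bond order. By this measure the two bond changes are less evenly advanced than the forecaster expected. On average the two forming and breaking bonds stand at 56% of their change in bond order, with a synchronicity of 0.73 at the transition state. The blind forecast that the transition state would be central holds: this is a central transition state. C2-S9 is further along than C8-O6 at the transition state, and along the path the bonds change in one stage.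

What happens to the charges on the sulfur-oxygen unit? For sulfur the calculation pairs S9 with a charge of 0.36 e at the reactant end of the path with S9 with a charge of 0.80 e at the transition state. For oxygen it pairs O6 with a charge of -0.49 e at the reactant end of the path with O6 with a charge of -0.63 e at the transition state.

What remains is the energy. Unless something else is named, an energy here is an electronic energy with zero-point energy at B3LYP-D3(BJ)/def2-SVP in the gas phase, and a barrier is counted from the minimum at the reactant end of the path. The whole step comes to a 1.1 kcal/mol reaction energy in electronic energy with zero-point energy between the minima at the two ends of the path at B3LYP-D3(BJ)/def2-SVP in the gas phase.

Two continuum treatments of the surroundings come next. Going from the gas phase to the SMD (solvation model based on density) continuum model of toluene at B3LYP-D3(BJ)/def2-SVP, in electronic energy, moves the barrier, counted from the reactant at its lowest located minimum, by 0.6 kcal/mol, which counts as about the same. Going from the gas phase to the SMD (solvation model based on density) continuum model of acetonitrile at B3LYP-D3(BJ)/def2-SVP, in electronic energy, lowers the barrier, counted from the reactant at its lowest located minimum, by 1.8 kcal/mol.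

Three other functionals then give their values for the same saddle point. The first treatment has a barrier of 17.4 kcal/mol in electronic energy with zero-point energy above the minimum at the reactant end of the path at M06-2X/6-31G(d)//B3LYP-D3(BJ)/def2-SVP in the gas phase. The second has a barrier of 13.2 kcal/mol in electronic energy with zero-point energy above the minimum at the reactant end of the path at PBE0-D3(BJ)/def2-SVP//B3LYP-D3(BJ)/def2-SVP in the gas phase. The third has a barrier of 14.5 kcal/mol in electronic energy with zero-point energy above the minimum at the reactant end of the path at ωB97X-D/def2-TZVP//B3LYP-D3(BJ)/def2-SVP in the gas phase.

How high, then, is the climb itself? The calculation arrives at a barrier of 14.4 kcal/mol in electronic energy with zero-point energy above the minimum at the reactant end of the path at B3LYP-D3(BJ)/def2-SVP in the gas phase. The blind forecast of 21.0 kcal/mol for the barrier in electronic energy with zero-point energy above the minimum at the reactant end of the path at B3LYP-D3(BJ)/def2-SVP in the gas phase came out 6.6 kcal/mol too high. A basis as small as def2-SVP describes oxidised sulfur poorly. With the geometries unchanged, a better level, ωB97M-V/def2-TZVP, gives this step a reaction energy of -7.4 kcal/mol with zero-point energy. With zero-point energy the step is therefore downhill, not uphill.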